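`C[Si](C)(C)O[C:2]([CH:9]=[CH2:3])=[CH2:4].FC(F)[CH:1]=[O:7]`

Notes to self, one group swapped. Same in both reactions: the partner, the aldehyde `[O:7]=[CH:1]C(F)F`, and the diene skeleton, four carbons in a row, C4, C2, C9, C3, with C4 and C3 as the methylene ends. The aldehyde adds across those ends, its carbon C1 going to C4 and its oxygen O7 going to C3. Drawn out for the trimethylsiloxy case: `C[Si](C)(C)O[C:2]([CH:9]=[CH2:3])=[CH2:4].FC(F)[CH:1]=[O:7]>>C[Si](C)(C)O[C:2]1=[CH:9][CH2:3][O:7][C@H:1](C(F)F)[CH2:4]1`. C4-C1 forms, C3-O7 forms, and the product is a six-membered ring. Along the way C2-C9 rises to a double bond, while C4-C2, C9-C3 and C1-O7 each drop to a single bond.

What differs is the group on C2: trimethylsiloxy in `[CH2:3]=[CH:9][C:2](=[CH2:4])O[Si](C)(C)C`, bromo in `[CH2:3]=[CH:9][C:2](=[CH2:4])Br`. C2 forms no new bond of its own, but it is joined to C4, which does. The group therefore sits next to an atom that gains a bond, and it stays on C2 in the product.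

Open questions. How high is the barrier with each group? Does the swap reach C4-C1, one atom along from the group, or C3-O7 at the other end of the diene as well? Where does the charge sit on the reacting atoms?

Convention for the energies: the setting, unless another is named: electronic energy, ωB97M-V/def2-TZVP//B3LYP-D3(BJ)/def2-SVP, the gas phase, with a barrier measured from the separated molecules. The members are compared by their endo transition states, and the exo ones are left out. In the calculation, going from the bromo member to the trimethylsiloxy member lowers the barrier in electronic energy above the separated molecules at ωB97M-V/def2-TZVP//B3LYP-D3(BJ)/def2-SVP in the gas phase by 3.2 kcal/mol, from 19.0 kcal/mol to 15.8 kcal/mol. One more pair of barriers to keep beside that one: the barrier in electronic energy above the separated molecules at B3LYP-D3(BJ)/def2-SVP in the gas phase for the bromo member, 12.9 kcal/mol, is higher than that for the trimethylsiloxy member, 8.6 kcal/mol.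

Now the saddle points, member against member. Convention for their bonds and atoms: the bond orders are of Wiberg's kind, in the IAO basis and the charges are IAO charges, at B3LYP-D3(BJ)/def2-SVP. C4 stands right beside the carbon that carries the group. The bond to ask about is C4-C1, set against C3-O7: which of the two has come further in each member? At the transition state of the bromo member, C4-C1 is further along than C3-O7, and C4-C1 is further along than C3-O7 at the transition state of the trimethylsiloxy member. How evenly do the two bonds change? The calculation has it that the synchronicity at the transition state of the bromo member, 0.79, is larger than that at the transition state of the trimethylsiloxy member, 0.57. Where on the path do these structures sit? Computed, the transition state is early in both members. Overall progress and the aldehyde carbon come next: the two members are about the same in the mean share of their change in bond order that the two forming bonds have made and the charge on C1, all at the transition state.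

On to the atoms at the ends of the new bonds. Beside the group, the charge on C4 at the transition state of the trimethylsiloxy member, -0.32 e, is more negative than that at the transition state of the bromo member, -0.29 e. At the other end of the diene, the charge on C3 at the transition state of the bromo member, -0.13 e, is more positive than that at the transition state of the trimethylsiloxy member, -0.16 e.

Where does each step end? In the calculation, the reaction energy in electronic energy between the separate, relaxed molecules of the two sides at ωB97M-V/def2-TZVP//B3LYP-D3(BJ)/def2-SVP in the gas phase for the trimethylsiloxy member, -32.5 kcal/mol, is higher than that for the bromo member, -34.7 kcal/mol.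

That leaves O7, the aldehyde oxygen, which takes the new bond to C3. Its charge in the two optimised structures: the charge on O7 at the transition state of the bromo member, -0.44 e, is more positive than that at the transition state of the trimethylsiloxy member, -0.51 e. Does the barrier go along with the charge on O7 here?

In this pair the lower barrier in electronic energy above the separated molecules at ωB97M-V/def2-TZVP//B3LYP-D3(BJ)/def2-SVP in the gas phase goes with the more negative charge on O7 at the transition state.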